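Problem. The step to be analysed is `C[C@H](C[CH:1]=[CH2:9])/[CH:4]=[N:8]/[H]>>C[C@H](C[CH2:1][CH3:9])[C:4]#[N:8]`, in which an imine and a terminal alkene within one molecule exchange two hydrogen atoms. How high is the barrier, and which of C4-H4 and C1-H4 is further along at the transition state? The convention is this: unless something else is named, an energy here is an electronic energy at ωB97X-D3/def2-TZVP in the gas phase, and a barrier is counted from the reactant as the data set optimised it. The data set of Grambow, Pattanaik and Green reports no path followed down from this saddle point; it checked that the motion of the imaginary mode fits the bonds that change; the energies at ωB97X-D3/def2-TZVP are the set's, and the bond orders, the charges and any energy named at B3LYP-D3(BJ)/def2-SVP are ours, on the set's geometries. The data set lists this step in the opposite direction: the side told here as the reactant is the one that it lists as the product, and the barrier told here is counted from the data set's own energies of the saddle point and of that side.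

Solution. The reactant `[H]/[N:8]=[CH:4]/[C@H](C)C[CH:1]=[CH2:9]` carries an imine group at one side of a short carbon chain and a vinyl group at the other. C4 bears H4 and is doubly bonded to N8, which bears H8. C1 and C9 are the two alkene carbons, C9 being the terminal methylene. In the product `[CH3:9][CH2:1]C[C@@H](C)[C:4]#[N:8]` the imine has become a cyano group and the vinyl group an ethyl unit, so both hydrogens have changed partners. C4-H4 breaks and C1-H4 forms. N8-H8 breaks and C9-H8 forms. Between the drawn structures C9-C1 drops to a single bond, and the imine double bond is drawn triple in the product. The six reacting atoms C4, H4, C1, C9, H8 and N8 form one ring at the transition state, and the product side is one molecule.

The first question is the height of the barrier. The forecaster reasoned that giving up a hydrogen from the imine carbon along with one from nitrogen should cost a great deal. It reasoned that the alkene has only alkyl substituents and that no polarising group would ease either transfer. The forecaster thought that the methyl group and the methylene spacer should only shape the ring of the transition state. For this step the calculation gives a 75.1 kcal/mol barrier in electronic energy at ωB97X-D3/def2-TZVP in the gas phase (above the reactant as the data set optimised it). On the barrier: the blind forecast of 44.0 kcal/mol for the barrier in electronic energy at ωB97X-D3/def2-TZVP in the gas phase (above the reactant as the data set optimised it) was 31.1 kcal/mol too low. The two sides are separated by a reaction energy of -23.2 kcal/mol in electronic energy at ωB97X-D3/def2-TZVP in the gas phase (between the two sides as the data set optimised them). For the back reaction the calculation gives a reverse barrier of 98.3 kcal/mol in electronic energy at ωB97X-D3/def2-TZVP in the gas phase (above the product as the data set optimised it).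

The second question is the geometry of the saddle point. The forecaster expected the transfer from carbon to be the harder and more advanced event, so that C4-H4 should be clearly stretched. It reasoned that H8 comes from the more acidic nitrogen and that the new bond to C9 should still be somewhat long. The reference values are C4-H4 at 1.10 Å in the reactant as the data set optimised it and C9-H8 at 1.09 Å in the product as the data set optimised it. The saddle point of the calculation shows 1.23 Å for C4-H4 and 1.29 Å for N8-H8 and 1.48 Å for C1-H4 and 1.49 Å for C9-H8 at the transition state. On the breaking bond at carbon: the forecast of 1.38 Å for C4-H4 was 0.15 Å too long, which counts as a hit. On the forming bond at the terminal carbon: the forecast of 1.45 Å for C9-H8 was 0.04 Å too short, which counts as a hit. The mode that belongs to the saddle point has a single imaginary frequency of 1851i cm-1.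

The third question is how far each bond to H4 has changed, and lengths alone do not say that. A common scale is needed: bond orders are Wiberg bond orders in the IAO basis and charges are IAO charges, at B3LYP-D3(BJ)/def2-SVP on the data set's geometries. On the bond that H4 gives up and the one it takes on: C4-H4 has made 37% of its change in bond order at the transition state, and C1-H4 has made 35% of its change in bond order. On these two bonds: C4-H4 and C1-H4 are about equally far along at the transition state. For the other hydrogen, N8-H8 has made 44% of its change in bond order at the transition state, and C9-H8 has made 42% of its change in bond order. By these bond orders, the forecaster's guess that the transfer from carbon would be the more advanced one did not hold. Over the whole ring, the four forming and breaking bonds have made 39% of their change in bond order on average, and the saddle point is early. The two multiple bonds of the ring show a C9-C1 bond order of 1.41 at the transition state and a C4-N8 bond order of 2.19.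

The answer: a barrier of 75.1 kcal/mol in electronic energy at ωB97X-D3/def2-TZVP in the gas phase (above the reactant as the data set optimised it); C4-H4 and C1-H4 equally far along at the transition state.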